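Bonds to make and break in `C[S@:2](=[O:3])[C@:6](C)(c1ccc(C(F)(F)F)cc1)[CH3:5]>>C[S:2][OH:3].C[C:6](c1ccc(C(F)(F)F)cc1)=[CH2:5]`: H5-O3 forms, H5-C5 breaks, C6-S2 breaks. As drawn, from left to right, this step is a sulfoxide syn elimination. The reactant, `C[S@](=O)C(C)(C)c1ccc(C(F)(F)F)cc1`, is a single molecule, a sulfoxide, and the drawing fixes the configuration at sulfur. S2 carries three groups as drawn: a methyl group, O3 on a double bond, and C6. C6 bears no hydrogen. Its four neighbours are S2, C5, a second methyl carbon with no label, and a benzene ring. That ring has a trifluoromethyl group para to C6. C5 is a methyl carbon as well, and H5 is one of its three hydrogens. The hydrogen that moves sits on the carbon next to the one bonded to sulfur, and it ends up on the oxygen of the same sulfoxide. One molecule goes in and two come out. The sulfur product, `C[S:2][OH:3]`, is a sulfenic acid: S2 now bears the methyl group and O3 on a single bond, and O3 bears the former H5. The carbon product, `[CH2:5]=[C:6](C)c1ccc(C(F)(F)F)cc1`, is an alkene: C5-C6 rises to a double bond, C5 ends as a methylene end with two hydrogens, and C6 bears the unlabelled methyl group and the ring. The geometries come from B3LYP-D3(BJ)/def2-SVP; the barriers, electronic energies in the gas phase, count from the reactant at its lowest located minimum. This step's barrier reads 32.6 kcal/mol at M06-2X/def2-TZVP and 34.4 kcal/mol at ωB97M-V/def2-TZVP, a move by +1.8 kcal/mol. Among the 65 steps of its class computed alike the median move is +1.6 kcal/mol; between +1.2 kcal/mol and +1.8 kcal/mol lie eight of ten: this step lies at the upper edge of that span. For a next step computed alike expect the barrier at ωB97M-V/def2-TZVP within 0.4 kcal/mol of its barrier at M06-2X/def2-TZVP plus the class's median: it held in eight of ten or more of these steps. If nothing is added, this step's barrier at M06-2X/def2-TZVP is 1.8 kcal/mol off the one at ωB97M-V/def2-TZVP; with the median added the sum reads 34.2 kcal/mol and misses by 0.2 kcal/mol: within the allowance. This step is not among the 65 steps counted.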